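What can be trusted before anything is computed? Only the drawing, so start there. In `CC(=O)c1cccc([C:6]#[N+:9][S-:4])c1` C6 carries a benzene ring with an acetyl group in the meta position, N9 stands next to C6 and bears the formal plus charge, and S4 stands at the end of the chain with the formal minus charge and no further group. In `Cl[C:7]#[CH:3]` C7 carries chlorine, C3 carries hydrogen, and a triple bond joins the two. The reacting ends of the first molecule are therefore a carbon with an aryl ring and a bare sulfur. Those of the second are a carbon with chlorine and a carbon with hydrogen.

Two bonds form on each path and none breaks, but the alkyne can meet the chain in two ways. On the path named substituted carbon at sulfur, C6-C3 forms and S4-C7 forms: `CC(=O)c1cccc([C:6]#[N+:9][S-:4])c1.Cl[C:7]#[CH:3]>>CC(=O)c1cccc(-[c:6]2[n:9][s:4][c:7](Cl)[cH:3]2)c1`. Chlorine then stands on the carbon bound to sulfur, in `CC(=O)c1cccc(-[c:6]2[cH:3][c:7](Cl)[s:4][n:9]2)c1`. On the path named substituted carbon at carbon, C6-C7 forms and S4-C3 forms: `CC(=O)c1cccc([C:6]#[N+:9][S-:4])c1.Cl[C:7]#[CH:3]>>CC(=O)c1cccc(-[c:6]2[n:9][s:4][cH:3][c:7]2Cl)c1`. Chlorine then stands on the carbon bound to the ring carbon that bears the aryl group, in `CC(=O)c1cccc(-[c:6]2[n:9][s:4][cH:3][c:7]2Cl)c1`. In both products the ring runs from C6 through N9 to S4 and back through the two alkyne carbons, and the sequence of C7 and C3 is the one thing that differs.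

What could be argued from this alone? The forecaster reasoned that orbital matching alone should pair S4 with C3. It reasoned that a C6-C7 bond would push chlorine against the aryl ring at a cost in energy. It reasoned that S4 would tolerate the chlorine-bearing carbon far better. The forecaster judged that these effects would outweigh the orbital preference for a substituent as small as chlorine. The forecaster expected that the substituted carbon at sulfur path would have the lower barrier.

The level is ωB97M-V/def2-TZVP//B3LYP-D3(BJ)/def2-SVP in the gas phase and the energies are given in electronic energy, unless something else is named; a barrier is counted from the separated molecules. On the barriers, the blind forecast that the substituted carbon at sulfur path would have the lower barrier does not hold: the barrier in electronic energy above the separated molecules at ωB97M-V/def2-TZVP//B3LYP-D3(BJ)/def2-SVP in the gas phase on the substituted carbon at sulfur path, 12.3 kcal/mol, and that on the substituted carbon at carbon path, 11.8 kcal/mol, are about the same.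

Two barriers alone leave the geometry open, and a sceptic wants to see the structures behind them. How far have the new bonds come at each saddle point? The bond orders are of Wiberg's kind, in the IAO basis, at B3LYP-D3(BJ)/def2-SVP. Begin with the distances, where the calculation locates C6-C3 at 2.32 Å and S4-C7 at 2.79 Å at the transition state of the substituted carbon at sulfur path. Is one of the two forming bonds ahead of the other? At the transition state of the substituted carbon at sulfur path, C6-C3 and S4-C7 are about equally far along. The measure of that balance is a synchronicity of 0.97 at the transition state of the substituted carbon at sulfur path. And how much of the change has been made? The two forming bonds have made 17% of their change in bond order on average at the transition state of the substituted carbon at sulfur path.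

The same three questions go to the other orientation of the alkyne. The optimised structure has C6-C7 at 2.39 Å and S4-C3 at 2.67 Å at the transition state of the substituted carbon at carbon path. Does either bond run on alone here? At the transition state of the substituted carbon at carbon path, S4-C3 and C6-C7 are about equally far along. The balance comes to a synchronicity of 0.91 at the transition state of the substituted carbon at carbon path. As for the progress, the two forming bonds have made 19% of their change in bond order on average at the transition state of the substituted carbon at carbon path.

How much weight can the gap between the two barriers bear? The barrier in electronic energy above the separated molecules at ωB97M-V/def2-TZVP//B3LYP-D3(BJ)/def2-SVP in the gas phase of the substituted carbon at carbon path and that of the substituted carbon at sulfur path lie 0.5 kcal/mol apart, which counts as about the same. The substituted carbon at carbon path and the substituted carbon at sulfur path lie too close to name a winner.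

Can the saddle points be told apart in some other way? Their place along the path comes next: the transition state is early in both paths. Set side by side, the mean share of their change in bond order that the two forming bonds have made at the transition state of the substituted carbon at sulfur path, 17%, and that at the transition state of the substituted carbon at carbon path, 19%, are about the same. What of the balance between the two forming bonds? The synchronicity at the transition state of the substituted carbon at carbon path, 0.91, is smaller than that at the transition state of the substituted carbon at sulfur path, 0.97. Do the two products differ in energy? The reaction energy in electronic energy between the separate, relaxed molecules of the two sides at ωB97M-V/def2-TZVP//B3LYP-D3(BJ)/def2-SVP in the gas phase on the substituted carbon at sulfur path, -91.8 kcal/mol, and that on the substituted carbon at carbon path, -91.6 kcal/mol, are about the same. One check remains: what do the barriers look like at the level of the geometries? The barrier in electronic energy above the separated molecules at B3LYP-D3(BJ)/def2-SVP in the gas phase on the substituted carbon at sulfur path, 8.4 kcal/mol, and that on the substituted carbon at carbon path, 7.7 kcal/mol, are about the same.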